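Put the two sulfones side by side, `CC(=O)OC[C:6]1=[CH:8][C@H:3](C)[S:4](=O)(=O)[CH2:7]1` and `C[C@H:3]1[CH:8]=[C:6](c2ccncc2)[CH2:7][S:4]1(=O)=O`, and read the drawings with me. Each has a five-membered ring made of S4, C3, C8, C6 and C7. C3 carries a methyl group and is bonded to S4. C7 is a plain methylene, also bonded to S4. Between them lies the double bond C8-C6.

Which bonds have to go? You can read that off `CC(=O)OC[C:6]1=[CH:8][C@H:3](C)[S:4](=O)(=O)[CH2:7]1>>CC(=O)OC[C:6](/[CH:8]=[CH:3]/C)=[CH2:7].O=[S:4]=O`: C3-S4 breaks and C7-S4 breaks. Sulfur dioxide departs and an open diene remains. In that diene C3-C8 rises to a double bond, C6-C7 rises to a double bond, and C8-C6 drops to a single bond.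

What has been changed between the two molecules? One group: the group on C6 is acetoxymethyl in one and 4-pyridyl in the other. Where does it sit? C6 has no bond to sulfur, so the group stands on a ring carbon next to C7, the atom that gives up its bond to S4.

What might you expect from that alone? The forecaster pictured the 4-pyridyl ring in conjugation with the double bond. It reasoned that this ring would spread the new pi system growing at C7 and C8. It judged that the acetoxymethyl group would act like an ordinary alkyl group. The forecaster assumed that the two breaking carbon-sulfur bonds would dominate the transition state, so the group on C6 should matter only a little. The forecaster expected the 4-pyridyl member to have the lower barrier, and it guessed the size of the gap as well.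

Now to the calculation. From here on, the level is ωB97M-V/def2-TZVP//B3LYP-D3(BJ)/def2-SVP in the gas phase and the energies are given in electronic energy, unless something else is named; a barrier is counted from the reactant at its lowest located minimum. The blind forecast that the 4-pyridyl member would have the lower barrier does not hold: the barrier in electronic energy above the reactant at its lowest located minimum at ωB97M-V/def2-TZVP//B3LYP-D3(BJ)/def2-SVP in the gas phase for the acetoxymethyl member, 30.7 kcal/mol, is lower than that for the 4-pyridyl member, 32.5 kcal/mol. How wide is the gap? The barrier in electronic energy above the reactant at its lowest located minimum at ωB97M-V/def2-TZVP//B3LYP-D3(BJ)/def2-SVP in the gas phase of the 4-pyridyl member lies 1.8 kcal/mol above that of the acetoxymethyl member. The blind forecast of 1.5 kcal/mol for the gap by which the 4-pyridyl member would lie below the other, both barriers taken in electronic energy above the reactant at its lowest located minimum at ωB97M-V/def2-TZVP//B3LYP-D3(BJ)/def2-SVP in the gas phase, came out 3.3 kcal/mol too large.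

Now step inside each transition state, and judge for yourself what you see there. By bond order is meant the Wiberg bond order in the IAO basis, by charge the IAO charge, at B3LYP-D3(BJ)/def2-SVP. C7 stands beside the carbon that carries the group, so take C7-S4 and then C3-S4. The two members are about the same in the share of its change in bond order that C3-S4 has made, the share of its change in bond order that C7-S4 has made, the charge on C3 and the charge on S4, all at the transition state.

What about C7 itself, the atom next to the change? The calculation places -0.34 e on C7 at the transition state of the acetoxymethyl member, and beside it stands -0.36 e on C7 at the transition state of the 4-pyridyl member. Where along the path does the saddle point lie? The transition state is central in both members.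

And where does the step end, once you have the diene and sulfur dioxide apart? The reaction energy in electronic energy between the separate, relaxed molecules of the two sides at ωB97M-V/def2-TZVP//B3LYP-D3(BJ)/def2-SVP in the gas phase for the acetoxymethyl member, 17.7 kcal/mol, and that for the 4-pyridyl member, 17.7 kcal/mol, are about the same.

Finally, compare the two barriers once more with the method behind the geometries: the barrier in electronic energy above the reactant at its lowest located minimum at B3LYP-D3(BJ)/def2-SVP in the gas phase for the 4-pyridyl member, 19.9 kcal/mol, is higher than that for the acetoxymethyl member, 16.2 kcal/mol.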